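The cyclopropyl member: `CC(C)/[CH:3]=[S+:2]/[O-:1].C1CC1[CH:7]=[CH2:5]>>CC(C)[C@@H:3]1[S:2][O:1][CH2:5][C@H:7]1C1CC1`. The 3-chlorophenyl member: `CC(C)/[CH:3]=[S+:2]/[O-:1].Clc1cccc([CH:7]=[CH2:5])c1>>CC(C)[C@@H:3]1[S:2][O:1][CH2:5][C@H:7]1c1cccc(Cl)c1`. As drawn, from left to right, either reaction is a 1,3-dipolar cycloaddition of a sulfine (a thiocarbonyl oxide) to an alkene.

The single change between the two structures is the group on C7: a cyclopropyl group in the cyclopropyl member, a 3-chlorophenyl group in the 3-chlorophenyl member. The sulfine `CC(C)/[CH:3]=[S+:2]/[O-:1]` is the same molecule in both reactions. Its C3 carries one hydrogen and an isopropyl group and is double-bonded to S2. S2 bears the formal positive charge and is bonded to O1, which bears the formal negative charge. In the alkene, a methylene end, C5, is double-bonded to C7, and C7 carries one hydrogen and the varied group. In both reactions two new bonds form, C3-C7 and O1-C5, while C3-S2 drops to a single bond and C7-C5 drops to a single bond. No pair of bonded atoms comes apart. The varied group is attached directly to C7, an atom that gains a bond. In the cyclopropyl member, C7 is joined to one carbon of a three-membered carbon ring. In the 3-chlorophenyl member, C7 is joined to a benzene ring, with chlorine on the ring carbon meta to that attachment. Each product, `CC(C)[C@@H:3]1[S:2][O:1][CH2:5][C@H:7]1C1CC1` and `CC(C)[C@@H:3]1[S:2][O:1][CH2:5][C@H:7]1c1cccc(Cl)c1`, is a neutral five-membered ring running through C3, S2, O1, C5 and C7, with the isopropyl group on C3 and the varied group on C7, both carbons being stereocentres as drawn.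

Either member's barrier starts from the separated molecules; each structure is the one optimised at B3LYP-D3(BJ)/def2-SVP, whatever the level of its energy; electronic energy and the gas phase hold for every barrier here; gaps of 1.0 kcal/mol or less are left uncalled. The members are compared by their exo transition states, and the endo ones are left out. At M06-2X/def2-TZVP the calculation gives 23.4 kcal/mol for the cyclopropyl member and 18.7 kcal/mol for the 3-chlorophenyl member, a gap of 4.7 kcal/mol with the 3-chlorophenyl member as the lower. The cyclopropyl member comes to a barrier of 23.4 kcal/mol at ωB97M-V/def2-TZVP, the 3-chlorophenyl member to one of 18.7 kcal/mol, a gap of 4.7 kcal/mol with the 3-chlorophenyl member as the lower. With the change of level the cyclopropyl member's barrier moves by 0.0 kcal/mol and the 3-chlorophenyl member's by 0.0 kcal/mol; the gap, the 3-chlorophenyl member's barrier less the cyclopropyl member's, stays at -4.7 kcal/mol: no move, to the tenth. Across 481 counted pairs of 378 reactions in this class, barriers move by 0.3 kcal/mol in the median, gaps by 0.2 kcal/mol, each taken without its sign; in eight of ten pairs the gap moves by 0.4 kcal/mol at most; 337 of the pairs have a gap that is called at M06-2X/def2-TZVP: at ωB97M-V/def2-TZVP the order is kept in 320 of these, turned round in none and too close to call in 17; this pair is among those counted. When a further pair of the class is taken up, carry the gap over from M06-2X/def2-TZVP to ωB97M-V/def2-TZVP unchanged and allow 0.4 kcal/mol, which covers eight cases of ten; against a gap's 0.2 kcal/mol, a barrier's own median move is 0.3 kcal/mol: more, but not twice as much; how true either level is lies outside these numbers. For this pair the gap's move is 0.0 kcal/mol: within the 0.4 kcal/mol of eight in ten; the pair's order holds: the 3-chlorophenyl member has the lower barrier at M06-2X/def2-TZVP and at ωB97M-V/def2-TZVP.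

How often such an estimate holds was counted on some computed cases of the class; for further cases it may hold less often.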